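The forecaster's first thought, on seeing `CC(=O)[C:2](=[CH2:9])[CH2:5][CH2:6][CH3:8]` next to `[CH2:8]=[CH2:6]` and `CC(=O)[C:2]([CH3:9])=[CH2:5]`, was that the six reacting atoms could close up into a ring. Let us put that ring on the board ourselves. C9 is the methylene end of the double bond to C2. C2 also carries the acetyl group and the chain carbon C5, and the chain runs from C5 to C6 to the methyl carbon C8, which bears H8. Comparing reactant and products as drawn, C9-H8 forms, H8-C8 breaks and C5-C6 breaks. C6-C8 rises to a double bond, C2-C5 rises to a double bond, and C9-C2 drops to a single bond.

On the barrier, the forecaster reasoned that the acetyl group would be conjugated with the alkene on both sides of the reaction. It expected from this group at most a small lowering of the barrier. The forecaster argued that the hydrogen would come from an unactivated methyl carbon, and that the carbon-carbon bond to be cleaved would be an ordinary single bond. The forecaster judged that such a fragmentation should be among the demanding pericyclic steps, and it guessed the barrier on those grounds.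

On the geometry, the forecaster pictured a fairly even ring. It expected the hydrogen to sit roughly between its two carbons, with H8-C8 stretched accordingly. It thought C5-C6 should be elongated beyond a normal single bond while remaining short of separation. The forecaster concluded that the transition state should be central.

Bond orders (Wiberg, IAO basis) and IAO charges are ours, at B3LYP-D3(BJ)/def2-SVP on the geometries of the RGD1 data set. The saddle point and the energies are that set's own: electronic energies at B3LYP-D3/TZVP in the gas phase, each side as the set optimised it, each molecule on its own. The set assigned the saddle point to this reaction with a trained classifier, and it reports no path followed from it at a DFT level.

We take the hydrogen to begin with. The optimised saddle point has C9-H8 measuring 1.26 Å at the transition state and H8-C8 measuring 1.56 Å. For the breaking bond to hydrogen, the forecast of 1.38 Å for H8-C8 came out 0.18 Å too short. The bond orders that belong to these two lengths are a bond order of 0.61 for C9-H8 and a bond order of 0.33 for H8-C8.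

Next we look at the carbon-carbon bond of the chain. Here the calculation finds C5-C6 measuring 1.99 Å, along with a bond order of 0.54 for C5-C6. The forecast of 2.15 Å for C5-C6 came out 0.16 Å too long.

The three bonds that only change their order complete the ring: we read a bond order of 1.42 for C6-C8, a bond order of 1.38 for C2-C5 and a bond order of 1.26 for C9-C2.

How far has each forming or breaking bond come in this one picture? In shares of the change, C9-H8 has made 64% of its change in bond order, and H8-C8 has made 66% of its change in bond order. For the chain bond, C5-C6 has made 46% of its change in bond order. Set against the hydrogen's new bond, at the transition state, C5-C6 is less advanced than C9-H8. Over the whole ring, on average the three forming and breaking bonds stand at 59% of their change in bond order at the transition state. As to where the saddle point stands between the two sides, the blind forecast that the transition state would be central holds: this is a central transition state.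

That leaves the energies, which we write in the last corner of the board. The two products, ethylene and the enone, give a reaction energy that comes to 23.1 kcal/mol. Read in the other direction, the same saddle point means a reverse barrier above the separate products that comes to 30.3 kcal/mol. In the forward direction the computed height is a barrier of 53.3 kcal/mol above the reactant. Against this number, the blind forecast of 54.0 kcal/mol for the barrier came out 0.7 kcal/mol too high, which counts as a hit.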